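Which bonds have to be made and broken in `CC(C)Cc1cccc[c:3]1[C:5](=O)[N:2]=[N+:9]=[N-:7]>>CC(C)Cc1cccc[c:3]1[N:2]=[C:5]=O.[N:9]#[N:7]`? C3-N2 is the new bond, and C3-C5 and N2-N9 are the two bonds that break.

As drawn, from left to right, this step is a Curtius rearrangement.

What is the molecule on the left? It is `CC(C)Cc1cccc[c:3]1[C:5](=O)[N:2]=[N+:9]=[N-:7]`, an acyl azide. A benzene ring bears the carbonyl carbon C5 at ring carbon C3, and C5 is bonded to N2, the end of a chain of three nitrogens, N2, N9 and N7.

What stands on the right? There are two molecules. One is `CC(C)Cc1cccc[c:3]1[N:2]=[C:5]=O`, an aryl isocyanate, where N2 is the atom bonded to the ring and C5 lies between N2 and the oxygen, with a double bond on each side of C5. The other is `[N:9]#[N:7]`, dinitrogen, built from N9 and N7 alone.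

How do the remaining bonds differ between the two sides? C5-N2 is drawn single in the azide and rises to a double bond in the isocyanate. N9-N7 is drawn double in the azide and triple in dinitrogen.

Where are the formal charges? On the left, N9 carries a positive one and N7 a negative one. Each product is drawn with none.

What sits beside the reacting ring carbon? The ring carbon next to C3 carries an isobutyl group, the one substituent on the ring apart from the group that reacts.

In this class one molecule becomes two; each reaction energy is the difference between the separate, relaxed molecules of the two sides: what the product side has, less what the reactant side has; the level is B3LYP-D3(BJ)/def2-SVP in the gas phase, for geometries and harmonic frequencies too; free energies are for ideal gases at 298.15 K, each species at 1 atm.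

This step's reaction energy: -46.5 kcal/mol in electronic energy, -59.1 kcal/mol in free energy; the correction is -12.6 kcal/mol.

One molecule ends as two, so vibration has turned into free motion: the entropy term alone comes to -10.7 kcal/mol; beside the entropy term stands -1.9 kcal/mol of zero-point energy and thermal enthalpy.

Class aside, over 8,144 computed steps in which one molecule becomes two, none larger than 24 non-hydrogen atoms, the corrections have their median at -15.1 kcal/mol; -17.1 kcal/mol to -13.3 kcal/mol holds four in five; so a step of no known class is estimated by its electronic reaction energy less 15.1 kcal/mol, with 2.0 kcal/mol as the margin. The margin is too narrow for some kinds of splitting, though, which take off about 18 kcal/mol.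

Narrowed to this class (224 counted steps) the median correction is -12.7 kcal/mol and four in five fall between -13.3 kcal/mol and -12.0 kcal/mol; this step lies inside that range.

The finer rule puts the reaction energy in free energy of a further step of the class at its electronic reaction energy less 12.7 kcal/mol, margin 0.7 kcal/mol, as far as that range reaches from the median; the two margins come from how far the corrections scatter; the error of the level itself is in neither.

Here the rule by the count of molecules yields -61.6 kcal/mol and the calculation -59.1 kcal/mol: a gap of 2.5 kcal/mol, outside that rule's margin of 2.0 kcal/mol.

By the class's median, -46.5 kcal/mol less 12.7 kcal/mol, the estimate for this step is -59.2 kcal/mol: a gap of 0.1 kcal/mol to the computed -59.1 kcal/mol, inside the class's margin of 0.7 kcal/mol; here the class's rule comes nearer. B3LYP-D3(BJ)/def2-SVP puts this step's electronic reaction energy too high: on the same geometries ωB97M-V/def2-TZVP gives -56.0 kcal/mol.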